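`N#C[C:7]#[C:6]C#N.C[BH:3]C`

The bonds to be made and broken lie among C7, C6, B3 and H3 in `N#C[C:7]#[C:6]C#N.C[BH:3]C>>C[B:3](C)/[C:7](C#N)=[CH:6]/C#N`. The step drawn here, read from left to right, is a hydroboration of an alkyne by a free monomeric borane, boron and hydrogen adding to one side over four centres. The alkyne has C7 and C6 joined by a triple bond, and each of these two carbons carries a cyano group. The borane is dimethylborane: B3 bears two methyl groups and H3, three bonds in all. C7-B3 and C6-H3 are the two bonds that form, and B3-H3 is the one that breaks, taking H3 from boron to C6. C7-C6 is triple in the alkyne and double in the product. There, C7 bears the boron and a cyano group, C6 bears the former H3 and a cyano group, and B3 and H3 stand on the same side of the double bond, with the two cyano groups on the other. In this class two molecules meet at the saddle point; its barriers here are measured from the separated molecules, at B3LYP-D3(BJ)/def2-SVP, gas phase, on that level's own geometries and harmonic frequencies. No vibration is ever at rest; what all of them keep at absolute zero is the zero-point energy, and its change enters the barrier. This step's barrier goes from 9.0 kcal/mol in electronic energy to 10.3 kcal/mol with zero-point energy: by +1.3 kcal/mol. Counted over 76 of the class's steps, the correction has a median of +1.8 kcal/mol; the middle four fifths reach from +0.1 kcal/mol to +2.2 kcal/mol; the step told here lies inside that range. Adding 1.8 kcal/mol to the electronic barrier of each of these steps gave the one with zero-point energy to within 1.7 kcal/mol in at least four cases in five: the margin to keep. Tried on this step: 9.0 kcal/mol and 1.8 kcal/mol add up to 10.8 kcal/mol; the calculation gives 10.3 kcal/mol: 0.5 kcal/mol off, inside the margin.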